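One bond has to be made and three have to be broken in `O=[c:1]1[o:6][n:5][c:3]([CH2:9]c2ccc(-c3ccco3)cc2)[o:8]1>>O=[C:1]=[O:6].c1coc(-c2ccc([CH2:9][N:5]=[C:3]=[O:8])cc2)c1`: C9-N5 forms, while C9-C3, N5-O6 and C1-O8 break. Two further bonds change order in the same step: C3-O8 rises to a double bond, and O6-C1 rises to a double bond.

What does the reactant look like as drawn? Its core is a five-membered ring of C1, O6, N5, C3 and O8. C1 carries an exocyclic carbonyl oxygen that bears no label, and it is bonded to both ring oxygens, O6 and O8. O6 is bonded to N5, O8 is bonded to C3, and a double bond joins N5 and C3. C3 also carries the methylene carbon C9, and C9 bears a benzene ring with a furan ring in the para position.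

Where does C9 go? It leaves C3 and ends up on the neighbouring N5, taking the benzene and furan part with it. No atom of those two rings carries a label, and both rings stand unchanged in the product.

What becomes of the five-membered ring? It comes apart in two places, at N5-O6 and at C1-O8. C1, O6 and the unlabelled oxygen leave as carbon dioxide, `O=C=O`.

What stays behind? N5, C3 and O8 remain in one chain, and the product is the isocyanate `[O:8]=[C:3]=[N:5][CH2:9]c1ccc(-c2ccco2)cc1`. In it C9 sits on N5, a double bond joins N5 to C3, and a second double bond joins C3 to O8. One molecule goes in and two come out.

How high is the barrier of this step?

No structure was relaxed in a solvent: each number there rests on single points at the gas-phase geometries and is set against the gas phase; energies are electronic, at B3LYP-D3(BJ)/def2-SVP, the barrier counted from the minimum at the reactant end of the path; 0.5 kcal/mol or less counts as about the same. For this step the calculation gives a barrier of 37.0 kcal/mol in the gas phase. In acetonitrile the conductor-like model raises the barrier by 0.9 kcal/mol and SMD raises it by 1.1 kcal/mol. In toluene the conductor-like model raises the barrier by 0.5 kcal/mol and SMD raises it by 0.6 kcal/mol: the first counts as about the same as in the gas phase. Between the two solvents in the conductor-like model the barrier differs by 0.4 kcal/mol, which counts as about the same.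

By charge is meant the IAO charge. The labelled atoms are the ring atoms C1, O6, N5, C3 and O8 and the methylene carbon C9 as drawn; at them C9-N5 forms, C9-C3, N5-O6 and C1-O8 break, and C3-O8 and O6-C1 each rise to a double bond. The labelled atoms bear 0.35 e more charge, whatever its sign, at the transition state than at the reactant end of the path. Take 100 steps computed alike whose labelled atoms bear over 0.10 e more charge, signs aside, at the transition state: acetonitrile in the conductor-like model lowers the barrier in 62 of them, leaves it about the same in 21 and raises it in 17; this step is among the 17 with the higher barrier; in SMD acetonitrile raises this step's barrier.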